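Let us begin with what the forecaster could see, and what not. It had the drawn structures and the bonds that change; it had no number from any calculation. You get the same drawing: `C(F)(CO[C@@:9]([NH2+:1]CCC)([O-:2])[C@@H]1[C@@H](CCC#Cc2c(cccc2)-c2ccccc2)CCN(C)C1)(F)F.c1ccc[nH:8][c:5]1=[O:3]>>c1cccc(-c2c(cccc2)C#CCC[C@H]2CCN(C)C[C@@H]2[C@:9](OCC(F)(F)F)([NH:1]CCC)[OH:2])c1.c1ccc[c:5]([OH:3])[n:8]1`. What can you read off it? On the left, C9 carries four groups: N1, O2, the trifluoroethoxy oxygen and a carbon of a six-membered ring with a methylated nitrogen. N1 bears a propyl chain and two hydrogens, one of them H1, and it has a formal positive charge. O2 has a formal negative charge. The ring also carries a side chain with a triple bond and two linked benzene rings, and that chain holds none of the changing bonds. The partner is another six-membered ring, in which N8 bears H8 and C5 bears O3. On the right, the former H8 sits on O2 and the former H1 sits on O3, and the formal charges are gone. So two bonds form, O2-H8 and H1-O3, and two break, N1-H1 and N8-H8. The drawing shows a proton relay via 2-pyridone that turns a zwitterionic tetrahedral adduct into the neutral form.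

What should such a step cost? The forecaster reasoned that separated charges would be poorly stabilised in the gas phase. It thought that neutralising them should come easily. It expected little movement of the heavy atoms. It concluded that the barrier should be low.

And the bonds that break? The forecaster reasoned that the alkoxide oxygen O2 would be by far the strongest base present. It thought the hydrogen on N8 was fairly acidic. It expected N8-H8 to be stretched substantially at the saddle point. O3 should become strongly basic only with anionic character on the ring, so N1-H1 should be lengthened less.

Now to the calculation. Energies and coordinates were obtained with OrbMol v2, a neural network potential. For the energies that come next, gas-phase electronic energy is meant, counted from the reactant-side minimum; at the reactant end the molecules form one complex.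

What separates the two sides of the step? The step comes with a -3.3 kcal/mol reaction energy from one end of the path to the other, where the products remain together as one complex. And how high is the climb? You meet a 4.8 kcal/mol barrier. The blind forecast of 2.5 kcal/mol for the barrier lies 2.3 kcal/mol under the calculated value. One conformer and arrangement of the partners was followed, and a lower one is not ruled out.

Now the bonds. Bond orders are Wiberg's, from GFN2-xTB.

Take the two bonds that form. H1-O3 at the saddle point, 1.47 Å, is longer than O2-H8, 1.14 Å. In the product you find O2-H8 at 0.99 Å at the product end and H1-O3 measuring 1.00 Å at the product end of the path. How far have these bonds come at the transition state? You read a bond order of 0.51 for O2-H8 at the saddle and a bond order of 0.21 for H1-O3. Carbon-oxygen bonds belong here too, and you read a bond order of 1.13 for C9-O2 and a bond order of 1.37 for O3-C5. The bonds that break show a bond order of 0.67 for N1-H1 and a bond order of 0.35 for N8-H8.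

What about their lengths? Take the proton on N1. The reactant has N1-H1 of length 1.04 Å at the reactant end of the path, and the saddle point has an N1-H1 separation of 1.11 Å in the transition state. The forecast of 1.17 Å for N1-H1 is 0.06 Å longer than the calculated value.

Then the proton on N8. The reactant has N8-H8 of length 1.05 Å at the reactant end of the path, and the saddle point has N8-H8 of length 1.36 Å in the transition state. The guess of 1.35 Å for N8-H8 is 0.01 Å shorter than the calculated value. The potential mimics ωB97M-V/def2-TZVPD. The energy of the saddle point was lowered by three tenths of a kcal/mol, a correction fitted to DFT on like steps. Zero-point energy is left out of the electronic energies, while a hydrogen moves in this step.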